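On seeing the structures, the forecaster pictured a single motion around a small ring of reacting atoms. What can be read from the drawing is this. The reactant `[H]/N=[C:4](\C)[CH2:5][CH:6](O)[OH:9]` carries an imine carbon, C4, joined through the methylene C5 to C6, and C6 bears two hydroxyl groups, one of them with the oxygen O9. The products are `O[CH:6]=[CH2:5]` and `[H]/N=[C:4](\C)[OH:9]`. To get from one side to the other, C4-O9 forms, C5-C4 breaks and C6-O9 breaks, and C6-C5 rises to a double bond. The four labelled atoms are the whole of the reacting set.

The forecaster reasoned that C4 would accept a lone pair of O9 because of the imine nitrogen next to it. It reasoned that the hydroxyl group remaining on C6 would push electron density toward the carbon that gives up O9. A ring this small was expected to give poor orbital overlap, so the barrier should be high. The forecaster thought that the push from the hydroxyl group and the pull from the imine would bring the barrier down somewhat from that extreme. For the geometry, the migrating oxygen was expected to lie roughly midway between its two carbon partners, with the old bond to C6 stretched and the new contact to C4 guessed slightly longer than that. The forecaster judged that neither product would be especially stabilised relative to the reactant, so the transition state should sit centrally along the path.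

The geometry comes first. In the optimised saddle point the reacting atoms form a ring of four atoms, and the structure has a single imaginary frequency of 635i cm-1. The departing oxygen starts from a C6-O9 distance of 1.38 Å at the reactant end of the path. The saddle point shows a C6-O9 distance of 1.97 Å at the transition state. On this bond, the forecast of 1.90 Å for C6-O9 came out 0.07 Å too short, which counts as a hit. The other side of the oxygen's journey is the bond to the imine carbon, for which the computed structure has a C4-O9 distance of 1.59 Å, against a C4-O9 distance of 1.37 Å at the product end of the path. The blind forecast of 2.00 Å for C4-O9 at the transition state came out 0.41 Å too long. The carbon-carbon bond of the ring has a C5-C4 distance of 1.52 Å at the reactant end of the path and a C5-C4 distance of 1.71 Å at the transition state.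

Distances alone do not say how far each bond has changed, and bond orders are the tool for that question; by bond order is meant the Wiberg bond order in the IAO basis, by charge the IAO charge, at B3LYP-D3(BJ)/def2-SVP. Among the four ring bonds the calculation finds C4-O9 with a bond order of 0.68 at the transition state, C6-O9 with a bond order of 0.35 and C5-C4 with a bond order of 0.71. The fourth, which closes the enol, appears as C6-C5 with a bond order of 1.15. Put as progress, C4-O9 stands at 66% of its change in bond order, and C6-O9 stands at 66% of its change in bond order. For the carbon-carbon bond, C5-C4 stands at 28% of its change in bond order. As to the sequence over the whole path, along the path C4-O9 and C6-O9 change together, and along the path C5-C4 lags behind C4-O9. The path has a single stage. The spread among the bonds is condensed in a synchronicity of 0.76 at the transition state. On average the three forming and breaking bonds stand at 53% of their change in bond order at the transition state. Where the saddle point lies on the path: the blind forecast that the transition state would be central holds: the saddle point is central.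

The energies remain, and their convention needs stating once: unless something else is named, an energy here is an electronic energy at ωB97M-V/def2-TZVP on geometries from B3LYP-D3(BJ)/def2-SVP in the gas phase, and a barrier is counted from the minimum at the reactant end of the path. Between reactant and the pair of products the calculation gives a reaction energy of 14.9 kcal/mol in electronic energy between the minima at the two ends of the path at ωB97M-V/def2-TZVP//B3LYP-D3(BJ)/def2-SVP in the gas phase. The climb to the four-membered saddle point is a barrier in electronic energy above the minimum at the reactant end of the path at ωB97M-V/def2-TZVP//B3LYP-D3(BJ)/def2-SVP in the gas phase that comes to 81.4 kcal/mol. Set against that value, the blind forecast of 45.0 kcal/mol for the barrier in electronic energy above the minimum at the reactant end of the path at ωB97M-V/def2-TZVP//B3LYP-D3(BJ)/def2-SVP in the gas phase came out 36.4 kcal/mol too low.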